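`COCc1ccc([N:7]2[CH2:9][C:3]2(C#N)C#N)cc1`

C3 carries two cyano groups, C9 is a methylene end, and N7, bonded to both, carries a benzene ring with a methoxymethyl group para to the nitrogen. The ring in the reactant has three atoms, one nitrogen and two carbons. The step as drawn is `COCc1ccc([N:7]2[CH2:9][C:3]2(C#N)C#N)cc1>>COCc1ccc([N+:7](=[CH2:9])[C-:3](C#N)C#N)cc1`. The step drawn here, read from left to right, is a ring opening of an aziridine to an azomethine ylide. C3-C9 breaks and N7-C9 rises to a double bond. In the drawn product the cyano groups stay on C3 and the benzene ring stays on N7, while N7 bears a positive formal charge and C3 a negative one.

How high is the saddle point between these two structures? What happens to that height when one kind of energy replaces another, and when one level replaces another? And where does the product end up, measured from the reactant?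

For all that comes below, the level is ωB97M-V/def2-TZVP//B3LYP-D3(BJ)/def2-SVP in the gas phase and the energies are given in electronic energy, unless something else is named; a barrier is counted from the reactant at its lowest located minimum. The ring opening has a barrier in electronic energy above the reactant at its lowest located minimum at ωB97M-V/def2-TZVP//B3LYP-D3(BJ)/def2-SVP in the gas phase that comes to 32.3 kcal/mol.

This number belongs to one choice of energy, and the saddle point itself stays the same structure through each of the choices that come next. Next comes a barrier in electronic energy with zero-point energy above the reactant at its lowest located minimum at ωB97M-V/def2-TZVP//B3LYP-D3(BJ)/def2-SVP in the gas phase that comes to 30.9 kcal/mol. The enthalpy of activation is the enthalpy difference between the transition state and the reactant, with zero-point and thermal energy counted in at a given temperature. For this ring opening the calculation arrives at a barrier in enthalpy above the reactant at its lowest located minimum at ωB97M-V/def2-TZVP//B3LYP-D3(BJ)/def2-SVP in the gas phase that comes to 31.0 kcal/mol. The step then has a barrier in free energy (harmonic, 1 atm) above the reactant at its lowest located minimum at ωB97M-V/def2-TZVP//B3LYP-D3(BJ)/def2-SVP in the gas phase that comes to 30.7 kcal/mol. A different treatment of the low modes yields a barrier in free energy (low modes after Grimme, 1 atm) above the reactant at its lowest located minimum at ωB97M-V/def2-TZVP//B3LYP-D3(BJ)/def2-SVP in the gas phase that comes to 30.8 kcal/mol. With the other standard state, the two treatments stand at a barrier in free energy (harmonic, 1 M) above the reactant at its lowest located minimum at ωB97M-V/def2-TZVP//B3LYP-D3(BJ)/def2-SVP in the gas phase that comes to 30.7 kcal/mol and a barrier in free energy (low modes after Grimme, 1 M) above the reactant at its lowest located minimum at ωB97M-V/def2-TZVP//B3LYP-D3(BJ)/def2-SVP in the gas phase that comes to 30.8 kcal/mol.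

The second choice keeps the geometries and replaces the method that evaluates their energies. The barrier in electronic energy above the reactant at its lowest located minimum in the gas phase, always with the saddle point and the minima on both sides as optimised at B3LYP-D3(BJ)/def2-SVP, comes to 24.3 kcal/mol at B3LYP-D3(BJ)/def2-SVP, 32.4 kcal/mol at M06-2X/def2-TZVP, 28.7 kcal/mol at PBE0-D3(BJ)/def2-TZVP, 30.0 kcal/mol at ωB97X-D/def2-SVP and 32.3 kcal/mol at ωB97M-V/def2-TZVP. Each of these can also be stated as a shift from the level of the geometries. In the calculation, set against B3LYP-D3(BJ)/def2-SVP, ωB97X-D/def2-SVP//B3LYP-D3(BJ)/def2-SVP raises the barrier, counted from the reactant at its lowest located minimum, by 5.7 kcal/mol, both in electronic energy in the gas phase. In the same way, set against B3LYP-D3(BJ)/def2-SVP, PBE0-D3(BJ)/def2-TZVP//B3LYP-D3(BJ)/def2-SVP raises the barrier, counted from the reactant at its lowest located minimum, by 4.4 kcal/mol, both in electronic energy in the gas phase. Likewise, set against B3LYP-D3(BJ)/def2-SVP, M06-2X/def2-TZVP//B3LYP-D3(BJ)/def2-SVP raises the barrier, counted from the reactant at its lowest located minimum, by 8.1 kcal/mol, both in electronic energy in the gas phase.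

The last question concerns where the step leads, once C3-C9 has gone and the open structure stands at the end of the path. The step has a reaction energy of 5.8 kcal/mol in electronic energy between the minima at the two ends of the path at ωB97M-V/def2-TZVP//B3LYP-D3(BJ)/def2-SVP in the gas phase. It also has a reaction energy of -2.2 kcal/mol in electronic energy between the minima at the two ends of the path at B3LYP-D3(BJ)/def2-SVP in the gas phase.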